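`Br[c:5]1[cH:1][cH:7]o[cH:2]1.C[N:8]=[O:9]`

C2-N8 forms, C7-O9 forms, and no bond breaks outright. Everything else is a change of order along bonds already there: C2-C5 drops to a single bond, C1-C7 drops to a single bond, N8-O9 drops to a single bond, and C5-C1 rises to a double bond. At the transition state the reacting atoms C2, C5, C1, C7, O9 and N8 form a ring of six atoms, and the approach is exo.

Now the two molecules that bring those atoms. The first is `Br[c:5]1[cH:1][cH:7]o[cH:2]1`, a furan with one bromine on it. Going round its five-membered ring from the oxygen, one meets C2, C5, C1 and C7, and C7 is joined to the oxygen again. C2 and C7 are the two carbons bonded to the ring oxygen, and each carries one hydrogen. The bromine is on C5, directly beside C2, and C1, beside C7, carries a hydrogen. The second molecule is `C[N:8]=[O:9]`, nitrosomethane: a methyl group on N8, and O9 joined to N8 with nothing else attached. The nitrogen end brings a methyl group to the reaction, and the oxygen end brings no group at all.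

The product is `C[N:8]1[O:9][C@@H:7]2[CH:1]=[C:5](Br)[C@H:2]1O2`, a bicyclic compound. C2 and C7 are its two bridgeheads, each still with its hydrogen, and three bridges run between them: the old ring oxygen alone, the pair C5 and C1, and the pair N8 and O9. The bromine stays on C5, and C1 keeps its hydrogen; these two carbons hold the one double bond of the product. The methyl group stays on N8. Counting along the bonds, the methyl-bearing nitrogen and the bromine-bearing carbon are both attached to C2, while O9 and the hydrogen-bearing C1 are both attached to C7.

For this reaction's class there is a card, counted over 54 reactions that we computed ourselves; as drawn, each is a hetero-Diels-Alder reaction of a diene with a heterodienophile, and each has a path that joins its two ends; all of them are computed here along the path that takes the exo approach, form pairings other than those of a cyclopentadiene, a furan, butadiene or a 1-substituted open-chain diene with an aliphatic aldehyde, and have 7 to 10 non-hydrogen atoms in all. The level is ωB97M-V/def2-TZVP//B3LYP-D3(BJ)/def2-SVP in the gas phase, the energies are electronic, and a barrier counts from the separated molecules. On the card the middle eight tenths of the barriers run from 19.9 kcal/mol to 29.4 kcal/mol, around a median of 22.3 kcal/mol. As an estimate for a member left out, the median of the others has a mean absolute error of 2.8 kcal/mol; for 52% of the members it lies within two kcal/mol. For this reaction the estimate, the median of the other members, is 22.3 kcal/mol. The calculation gives a barrier of 22.4 kcal/mol. This barrier lies inside the span in which eight of ten of the card's barriers lie. The estimate came out 0.1 kcal/mol too low, a miss smaller than the card's mean error of 2.8 kcal/mol. At the saddle point, for C2-N8 the card's middle eight tenths run from 1.74 Å to 2.08 Å, the card's estimate is 1.95 Å, the calculated length 1.68 Å; for C7-O9 the card's middle eight tenths run from 2.00 Å to 2.30 Å, the card's estimate is 2.19 Å, the calculated length 2.31 Å. As judged by how far its bonds have changed, the saddle point is central.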